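What could be seen before any calculation, and what stayed hidden? Visible were the two structures, `OC[c:6]1[cH:4][cH:7][cH:3][c:1]([O:13][CH2:2][CH:5]=[CH2:8])[cH:12]1` and `OC[C:6]1=[CH:4][CH:7]=[CH:3][C:1](=[O:13])[C@@H:12]1[CH2:8][CH:5]=[CH2:2]`, and the list of bonds that change. Hidden was every energy, every distance and every bond order at the saddle point. The drawn structures say this much: O13 links the ring carbon C1 to the allyl carbon C2, the allyl chain runs from C2 through C5 to C8, and C12 is the ring carbon that stands between C1 and C6, the carbon with the hydroxymethyl group. In the product O13-C2 breaks and C12-C8 forms, and C12 carries four single bonds and is a stereocentre.

The forecaster reasoned that the ring gives up its cyclic conjugation in this step, so the barrier should stand above that of a simple allyl vinyl ether. It thought the hydroxymethyl group on C6 a weak perturbation that would shift the barrier only slightly. For the geometry, the forecaster expected the breaking of the carbon-oxygen bond to run a little in front of the making of the carbon-carbon bond. It reasoned that the ring carbon should be reluctant to pyramidalise, so the new bond would still be long at the saddle point. Since both partial bonds should remain long, the forecaster guessed a central transition state.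

What has to be known first is whether the saddle point is the right kind of object. The optimised chair structure has a single imaginary frequency of 384i cm-1, and the path runs in one stage. How long is the new bond there? The saddle point shows a C12-C8 distance of 2.20 Å at the transition state, on its way to a C12-C8 distance of 1.57 Å at the product end of the path. On that distance, the blind forecast of 2.25 Å for C12-C8 at the transition state was 0.05 Å too long, which counts as a hit. And the bond that is given up? It starts from an O13-C2 distance of 1.42 Å at the reactant end of the path and stands at an O13-C2 distance of 2.11 Å at the transition state. The forecast of 1.95 Å for O13-C2 was 0.16 Å too short.

Distances alone do not say how far a bond has come, so a measure is needed: charges are IAO charges and bond orders are Wiberg bond orders in the IAO basis, at B3LYP-D3(BJ)/def2-SVP. By that measure the chair carries a bond order of 0.37 for C12-C8 at the transition state and a bond order of 0.30 for O13-C2. Set against the whole change of each bond, C12-C8 stands at 40% of its change in bond order, while O13-C2 stands at 69% of its change in bond order. Which motion does the imaginary mode describe? There of the stretching of the two forming and breaking bonds in the imaginary mode, C12-C8 makes up 49%. What of the ring and the carbonyl? The calculation finds a bond order of 1.44 for C1-O13 at the transition state and a bond order of 1.18 for C12-C1. Does charge move onto the oxygen? O13 goes from a charge of -0.33 e on O13 at the reactant end of the path to a charge of -0.45 e on O13 at the transition state. Averaged over the pair, the two forming and breaking bonds have made 54% of their change in bond order on average. Where the saddle point lies along the path: the blind forecast that the transition state would be central holds: the saddle point is central.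

Only now the energies, and a convention must come before them: energies are given in electronic energy at ωB97M-V/def2-TZVP//B3LYP-D3(BJ)/def2-SVP in the gas phase, unless something else is named, and a barrier is counted from the minimum at the reactant end of the path. Where does the path end? The product side gives a reaction energy in electronic energy between the minima at the two ends of the path at ωB97M-V/def2-TZVP//B3LYP-D3(BJ)/def2-SVP in the gas phase that comes to 9.4 kcal/mol. Does a surrounding medium matter for the climb? In the polar case, going from the gas phase to the SMD (solvation model based on density) continuum model of acetonitrile at B3LYP-D3(BJ)/def2-SVP, in electronic energy, lowers the barrier, counted from the reactant at its lowest located minimum, by 1.1 kcal/mol. How much hangs on the functional? On the same geometry one obtains a 33.1 kcal/mol barrier in electronic energy above the minimum at the reactant end of the path at B3LYP-D3(BJ)/def2-SVP in the gas phase. A second check yields a 37.4 kcal/mol barrier in electronic energy above the minimum at the reactant end of the path at ωB97X-D/6-311+G(d,p)//B3LYP-D3(BJ)/def2-SVP in the gas phase. The value to be judged is a 38.9 kcal/mol barrier in electronic energy above the minimum at the reactant end of the path at ωB97M-V/def2-TZVP//B3LYP-D3(BJ)/def2-SVP in the gas phase. Against it, the blind forecast of 33.0 kcal/mol for the barrier in electronic energy above the minimum at the reactant end of the path at ωB97M-V/def2-TZVP//B3LYP-D3(BJ)/def2-SVP in the gas phase was 5.9 kcal/mol too low.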